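Start at the reactant end of the path, where the drawing has two separate partners: `C[C:6]#[N+:9][CH2-:4].CC[C:5]#[CH:7]>>CC[C:5]1=[CH:7][CH2:4][N:9]=[C:6]1C`. The step drawn here, read from left to right, is a 1,3-dipolar cycloaddition of a nitrile ylide to an alkyne. In the nitrile ylide `C[C:6]#[N+:9][CH2-:4]`, C6 carries the methyl group and is triply bonded to N9, N9 holds the formal positive charge, and C4, the methylene end joined to N9, holds the formal negative charge. The alkyne `CC[C:5]#[CH:7]` has two different ends: C5 carries the ethyl group and C7 carries the hydrogen.

Two bonds form, C6-C5 and C4-C7. The drawing fixes which end goes where: C6 joins C5, the carbon with the ethyl group, and C4 joins C7, the carbon with the hydrogen. The product `CC[C:5]1=[CH:7][CH2:4][N:9]=[C:6]1C` has a five-membered ring. Going round it from C5: C7, C4, N9, C6, and back to C5. C5-C7 is drawn triple in the alkyne and double in the ring, and N9 ends up doubly bonded to C6. The ring keeps the ethyl group on C5 and the methyl group on C6, on neighbouring atoms.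

Conventions for these notes: unless something else is named, an energy here is an electronic energy at B3LYP-D3(BJ)/def2-SVP in the gas phase and a barrier is counted from the complex of the two partners. Also, charges are IAO charges and bond orders are Wiberg bond orders in the IAO basis.

The atoms to watch are C6 and C5 on one side, C4 and C7 on the other: once 2% of the stretch of the path in which the bonds change lies behind, the electronic energy at B3LYP-D3(BJ)/def2-SVP in the gas phase has come to 7.8 kcal/mol above the complex of the two partners; C6-C5 measures 2.71 Å (bond order 0.06), C4-C7 measures 2.86 Å (0.05).

Where does the transition state lie? 29% of the stretch of the path in which the bonds change lies before the transition state. How high does it stand? The calculation gives a barrier of 11.6 kcal/mol in electronic energy above the complex of the two partners at B3LYP-D3(BJ)/def2-SVP in the gas phase. Beside that figure goes a barrier of 12.9 kcal/mol in electronic energy above the complex of the two partners at ωB97M-V/def2-TZVP//B3LYP-D3(BJ)/def2-SVP in the gas phase. What do the two forming bonds, C6-C5 and C4-C7, look like at that point? Once 29% of the stretch of the path in which the bonds change lies behind, the electronic energy at B3LYP-D3(BJ)/def2-SVP in the gas phase has come to 11.6 kcal/mol above the complex of the two partners; C6-C5 measures 2.45 Å (bond order 0.20), C4-C7 measures 2.50 Å (0.21). Early or late, then? Early or late is judged here by the bond orders: on average the two forming bonds have come 19% of their way at the transition state (early under 40%, late over 60%), which makes it early; the place on the way, in per cent of the stretch, is a second measure. Along the path the bonds change in one stage.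

On the other side of the saddle point, the pairs to read are again C6 and C5, C4 and C7: once 99% of the stretch of the path in which the bonds change lies behind, the electronic energy at B3LYP-D3(BJ)/def2-SVP in the gas phase has come to 70.1 kcal/mol below the complex of the two partners; C6-C5 measures 1.66 Å (bond order 0.98), C4-C7 measures 1.56 Å (1.00). From the point at 99% of that stretch the energy has 17.8 kcal/mol yet to fall to the minimum at the product end of the path. The step as a whole comes out with a reaction energy of -87.9 kcal/mol in electronic energy between the minima at the two ends of the path at B3LYP-D3(BJ)/def2-SVP in the gas phase.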